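Take the chain in `C[C:9](=[CH2:2])[N-:8][N+:6]#[C:1]c1ccc(Br)cc1>>C[C:9]1=[N:8][N:6]=[C:1](c2ccc(Br)cc2)[CH2:2]1` and look at its two ends. C1 carries a para-bromophenyl ring and a triple bond to N6, which bears the formal positive charge. N8, next to it, bears the formal negative charge and links N6 to C9. And C9? It holds a methyl group and a double bond to the terminal methylene carbon C2.

Now compare the two sides. C1-C2 forms, and it is the one new bond. C9-C2 drops to a single bond, and N8-C9 rises to a double bond. C1-N6 is drawn triple on the left and double on the right. The new ring in the product has five members, and it carries no formal charges.

The step drawn here, read from left to right, is a 1,5-electrocyclisation of an N-vinyl nitrile imine.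

So what is open? How high is the barrier of this closure, and which number do you quote when someone asks for "the barrier"? What happens to it as you go from one kind of energy to the next?

Begin with the convention: unless something else is named, an energy here is an electronic energy at ωB97M-V/def2-TZVP on geometries from B3LYP-D3(BJ)/def2-SVP in the gas phase, and a barrier is counted from the reactant at its lowest located minimum. For the closure of C1-C2, the calculation gives a 13.3 kcal/mol barrier at ωB97M-V/def2-TZVP//B3LYP-D3(BJ)/def2-SVP in the gas phase, in electronic energy, above the reactant at its lowest located minimum.

Now bring in the vibrations. With zero-point energy, the saddle point stands at a 12.6 kcal/mol barrier at ωB97M-V/def2-TZVP//B3LYP-D3(BJ)/def2-SVP in the gas phase, in electronic energy with zero-point energy, above the reactant at its lowest located minimum. Compare the shift on the functional of the geometries: the barrier, counted from the reactant at its lowest located minimum, moves by 0.7 kcal/mol, which counts as about the same, when electronic energy with zero-point energy takes the place of electronic energy at B3LYP-D3(BJ)/def2-SVP in the gas phase.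

And enthalpy? Here you find a 12.0 kcal/mol barrier at ωB97M-V/def2-TZVP//B3LYP-D3(BJ)/def2-SVP in the gas phase, in enthalpy, above the reactant at its lowest located minimum. On that same functional, the barrier, counted from the reactant at its lowest located minimum, falls by 1.3 kcal/mol when enthalpy takes the place of electronic energy at B3LYP-D3(BJ)/def2-SVP in the gas phase.

What about free energy? With harmonic modes, the calculation arrives at a 14.0 kcal/mol barrier at ωB97M-V/def2-TZVP//B3LYP-D3(BJ)/def2-SVP in the gas phase, in free energy (harmonic, 1 atm), above the reactant at its lowest located minimum. Treat the low modes after Grimme and you come to a 13.4 kcal/mol barrier at ωB97M-V/def2-TZVP//B3LYP-D3(BJ)/def2-SVP in the gas phase, in free energy (low modes after Grimme, 1 atm), above the reactant at its lowest located minimum.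

One choice remains. A standard state is the reference concentration or pressure to which every species in a free energy is referred. Take the molar reference, and the harmonic treatment stands at a 14.0 kcal/mol barrier at ωB97M-V/def2-TZVP//B3LYP-D3(BJ)/def2-SVP in the gas phase, in free energy (harmonic, 1 M), above the reactant at its lowest located minimum. Low modes after Grimme at that molar reference give a 13.4 kcal/mol barrier at ωB97M-V/def2-TZVP//B3LYP-D3(BJ)/def2-SVP in the gas phase, in free energy (low modes after Grimme, 1 M), above the reactant at its lowest located minimum.

Where does the step lead? The closure has a -40.8 kcal/mol reaction energy at B3LYP-D3(BJ)/def2-SVP in the gas phase, in electronic energy, between the minima at the two ends of the path. The step also has a -52.2 kcal/mol reaction energy at ωB97M-V/def2-TZVP//B3LYP-D3(BJ)/def2-SVP in the gas phase, in electronic energy, between the minima at the two ends of the path.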